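`CCC/[CH:6]=[CH:1]\[CH2:2][O:5][C:8]#[N:9]`

A ring of six reacting atoms, O5, C2, C1, C6, N9 and C8, carries the bond changes of this rearrangement: `CCC/[CH:6]=[CH:1]\[CH2:2][O:5][C:8]#[N:9]>>CCC[C@H:6]([CH:1]=[CH2:2])[N:9]=[C:8]=[O:5]`. The reactant is an allyl cyanate. Its methylene carbon C2 is bonded to C1 and to O5, and O5 carries the cyano group, in which C8 is triple-bonded to the terminal nitrogen N9. C1 and C6 share a carbon-carbon double bond, and each bears one hydrogen. C6 also bears an unbranched propyl group, drawn on the same side of that double bond as C2. In the single step drawn, N9-C6 forms and O5-C2 breaks. C2-C1 rises to a double bond, and C1-C6 drops to a single bond. C8-O5 rises to a double bond, and N9-C8 drops to a double bond. The product is an isocyanate in which C6, now a stereocentre, bears N9 and a vinyl group made up of C1 and C2. The numbers of 47 reactions of our own computing, each, as drawn, a [3,3]-sigmatropic rearrangement of an allylic cyanate or thiocyanate to an isocyanate or isothiocyanate, stand together on a card (a summary in numbers, counted over reactions of one class) of this reaction's class; without exception they start from an allyl cyanate. The card's members are told apart by the (Z) group on the end carbon of the allyl part of the cyanate; no other drawn feature differs among them. A barrier counts from the minimum at the reactant end of the path; all energies are electronic, at ωB97M-V/def2-TZVP//B3LYP-D3(BJ)/def2-SVP in the gas phase. From 13.8 kcal/mol to 21.0 kcal/mol run the middle eight tenths of the card's barriers; the median of all is 18.9 kcal/mol. Tried on its own members, each left out in turn, the median of the others misses the calculated barrier by 1.7 kcal/mol on the mean; 70% of these estimates lie within two kcal/mol. Estimated from the other members alone, this reaction's barrier is 19.0 kcal/mol. Computed for this reaction itself, the barrier is 18.7 kcal/mol. That lies inside the span of the card's middle eight tenths. The estimate stands 0.3 kcal/mol too high, which is smaller than the 1.7 kcal/mol that the card errs by on the mean. At the saddle point, the card has N9-C6 between 2.42 Å and 2.66 Å in eight of ten reactions and estimates 2.52 Å; calculated: 2.48 Å; the card has O5-C2 between 2.02 Å and 2.08 Å in eight of ten reactions and estimates 2.04 Å; calculated: 2.03 Å.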